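A: The forecaster had the drawn structures, the list of bonds that change, and the level and medium. It had no number from the calculation. The reactant is `NC(=O)CCO`, and the product side holds `CO` and `[H]/N=C1/CO1`.

B: Give me the labels, please.

A: The whole step is `O[CH2:2][CH2:8][C:4](=[O:1])[NH2:3]>>O[CH3:2].[H]/[N:3]=[C:4]1\[O:1][CH2:8]1`. C2-H3 forms and O1-C8 forms. N3-H3 breaks and C8-C2 breaks. The reacting atoms H3, N3, C4, O1, C8 and C2 make a ring of six atoms at the transition state.

B: What did the forecaster make of that?

A: The forecaster reasoned that the carbon-carbon bond to be broken joins two saturated carbons and, mistakenly, that there is no neighbouring pi system to help, when in fact C8 is bonded directly to the amide carbonyl group. It thought the bond from nitrogen to hydrogen would be strong, since it pictured the nitrogen lone pair as delocalised into the carbonyl group. In the forecaster's view the receiving carbon should get nothing special out of the new hydrogen.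

B: And the product ring?

A: The forecaster judged the three-membered ether ring with its exocyclic double bond to be costly. It expected a saddle point carrying all four bond changes at once to stand above even the products. From that it guessed a very tall barrier.

B: What about the look of the transition state?

A: The forecaster reasoned that products of such height should pull the transition state toward their own shape, so it expected a late one. It expected the nitrogen-hydrogen bond to be substantially broken. It expected the new carbon-oxygen bond to be fairly advanced yet still long, since it held that closing the small ring would be the most demanding part geometrically.

B: Then geometry. What are the reference lengths for the two breaking bonds?

A: The calculation gives N3-H3 measuring 1.02 Å in the reactant as the data set optimised it and C8-C2 measuring 1.53 Å.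

B: And at the saddle point?

A: There the calculation gives C2-H3 at 1.25 Å and O1-C8 at 2.17 Å and N3-H3 at 1.51 Å and C8-C2 at 2.16 Å at the transition state. For reference on the product side, it gives C2-H3 measuring 1.10 Å in the products as the data set optimised them together and O1-C8 measuring 1.53 Å.

B: Lengths alone do not tell how far a bond has changed. What is the yardstick?

A: For that, the charges are IAO charges and the bond orders are of Wiberg's kind, in the IAO basis, at B3LYP-D3(BJ)/def2-SVP on the data set's geometries. On the two breaking bonds: N3-H3 has made 68% of its change in bond order at the transition state, and C8-C2 has made 64% of its change in bond order.

B: How do those two compare?

A: By the calculation, at the transition state, N3-H3 and C8-C2 are about equally far along.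

B: And the two forming bonds?

A: By the same yardstick, C2-H3 has made 59% of its change in bond order at the transition state, and O1-C8 has made 27% of its change in bond order. C2-H3 is further along than O1-C8 at the transition state.

B: How does the ring closure stand against the carbon-carbon bond?

A: The calculation says that at the transition state, O1-C8 is less advanced than C8-C2. Over the four bonds, the four forming and breaking bonds have made 54% of their change in bond order on average at the transition state.

B: The amide unit changes as well. What do its two bonds show?

A: The calculation gives a bond order of 1.55 for N3-C4 and a bond order of 1.43 for C4-O1.

B: Any charge movement on the two carbons that part?

A: The calculation gives C8 with a charge of -0.30 e in the reactant as the data set optimised it and C2 with a charge of -0.03 e. At the saddle point it gives C8 with a charge of -0.11 e at the transition state and C2 with a charge of -0.21 e.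

B: Now the energies. What is the convention?

A: In this conversation, what follows is enthalpy at B97-D3/def2-mSVP in the gas phase wherever nothing else is named, with each barrier counted from the reactant as the data set optimised it. The energies at B97-D3/def2-mSVP are those of the data set of Grambow, Pattanaik and Green; the set checked that the motion of the imaginary mode fits the bonds that change and reports no path followed down from the saddle point; bond orders, charges and any energy named at B3LYP-D3(BJ)/def2-SVP are ours, on the data set's geometries.

B: How high is the climb?

A: The calculation gives a 95.9 kcal/mol barrier in enthalpy at B97-D3/def2-mSVP in the gas phase (above the reactant as the data set optimised it).

B: And between the two sides?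

A: It gives a reaction energy of 56.7 kcal/mol in enthalpy at B97-D3/def2-mSVP in the gas phase (between the two sides as the data set optimised them).

B: So the way back has its own climb.

A: For the back reaction the calculation gives a reverse barrier of 39.2 kcal/mol in enthalpy at B97-D3/def2-mSVP in the gas phase (above the products as the data set optimised them together, as one complex).

B: Then take the guesses one at a time. The barrier?

A: On the barrier: the blind forecast of 88.0 kcal/mol for the barrier in enthalpy at B97-D3/def2-mSVP in the gas phase (above the reactant as the data set optimised it) came out 7.9 kcal/mol too low.

B: The character of the transition state?

A: On that: the blind forecast that the transition state would be late does not hold: this is a central transition state.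

B: The ring-closing distance?

A: On the distance: the blind forecast of 1.95 Å for O1-C8 at the transition state came out 0.22 Å too short.

B: And the bond from nitrogen to hydrogen?

A: On the remaining distance: the forecast of 1.35 Å for N3-H3 came out 0.16 Å too short.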